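Which bonds have to be made and broken in `O=[N+]([O-])c1ccc([C:1]#[N+:2][O-:4])cc1.COC(=O)[C:8]#[C:6]C(F)(F)F>>COC(=O)[c:8]1[o:4][n:2][c:1](-c2ccc([N+](=O)[O-])cc2)[c:6]1C(F)(F)F`?

The step drawn here, read from left to right, is a 1,3-dipolar cycloaddition of a nitrile oxide to an alkyne.

Two bonds form. C1-C6 joins the carbon of the nitrile oxide to one alkyne carbon, and O4-C8 joins the oxygen of the nitrile oxide to the other alkyne carbon. No bond is broken outright. C1-N2 and C6-C8 are drawn as triple bonds on the left, and each is a ring bond on the right. N2-O4 is drawn as a single bond on both sides.

What are the two molecules? In the nitrile oxide, the chain runs from C1 through N2 to O4. N2 carries a formal positive charge and O4 a formal negative charge. C1 bears a six-membered benzene ring, and a nitro group stands on that ring para to C1. In the alkyne, neither C6 nor C8 carries a hydrogen: C6 bears a trifluoromethyl group and C8 bears a methyl ester group.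

Which end of the alkyne meets which end of the nitrile oxide? As drawn, C1 meets C6, the carbon with the trifluoromethyl group, and O4 meets C8, the carbon with the ester group. At the saddle point, C1, N2, O4, C8 and C6 form a ring of five atoms.

What is new in the product? It holds a five-membered ring closed by the two new bonds. Its carbons bear the three groups brought in by the reactants: the nitro-substituted benzene ring on C1, the trifluoromethyl group on C6 and the ester group on C8. N2 and O4 bear no substituent and no formal charge.

Geometries from B3LYP-D3(BJ)/def2-SVP; on them electronic energies in the gas phase, barriers from the separated molecules.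

This step's barrier reads 6.1 kcal/mol at B3LYP-D3(BJ)/def2-SVP and 9.8 kcal/mol at ωB97M-V/def2-TZVP, a move by +3.7 kcal/mol.

The 111 steps of its class computed alike show +4.4 kcal/mol in the median for that change, eight of ten between +3.4 kcal/mol and +6.1 kcal/mol: this step lies inside that span.

In eight of ten or more of these steps the class's median, added to the barrier at B3LYP-D3(BJ)/def2-SVP, gave the barrier at ωB97M-V/def2-TZVP to within 1.7 kcal/mol: on a next step of the class computed alike allow for that much.

For this step the sum is 10.5 kcal/mol and the barrier at ωB97M-V/def2-TZVP 9.8 kcal/mol: 0.7 kcal/mol apart, within the allowance; without the median added the miss is 3.7 kcal/mol; this step is one of the 111 steps counted.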